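`[H]/N=[CH:2]/[N:5](C)/[CH:1]=[CH:9]\O`

Four atoms, C2, N5, C1 and C9, form the ring in which the bonds change at the saddle point of this step: `[H]/N=[CH:2]/[N:5](C)/[CH:1]=[CH:9]\O>>[H]/N=[CH:2]/[CH:9](O)/[CH:1]=[N:5]/C`. In the reactant as drawn, N5 carries the methyl group and is bonded to both C2 and C1, C1 is double-bonded to C9, and C9 bears the hydroxyl group. C2 also has a double bond to a nitrogen that holds a hydrogen. In the product, C2 is bonded to C9, and N5 is bonded to its methyl group and to C1. The new bond C2-C9 forms, N5-C2 breaks, N5-C1 rises to a double bond and C1-C9 drops to a single bond. C2 thus passes from N5 to C9.

The saddle point and the minima on both sides of it were optimised at B3LYP-D3(BJ)/def2-SVP in the gas phase, and every other level here is a single point on those geometries. Three further levels come in: B3LYP/def2-SVP, then M06-2X/def2-TZVP and ωB97M-V/def2-TZVP. How high is the barrier to this passage at each of them, how far apart do the two ends of the path lie, and how large is the shift from level to level?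

One convention serves all that comes next: energies are given in electronic energy at B3LYP-D3(BJ)/def2-SVP in the gas phase, unless something else is named, and a barrier is counted from the minimum at the reactant end of the path.

How high is the saddle point where its geometry was found? The calculation finds a barrier of 58.6 kcal/mol in electronic energy above the minimum at the reactant end of the path at B3LYP-D3(BJ)/def2-SVP in the gas phase.

And at the single points? The first of them yields a barrier of 58.6 kcal/mol in electronic energy above the minimum at the reactant end of the path at B3LYP/def2-SVP//B3LYP-D3(BJ)/def2-SVP in the gas phase. The second brings a barrier of 59.5 kcal/mol in electronic energy above the minimum at the reactant end of the path at M06-2X/def2-TZVP//B3LYP-D3(BJ)/def2-SVP in the gas phase. The third brings a barrier of 58.6 kcal/mol in electronic energy above the minimum at the reactant end of the path at ωB97M-V/def2-TZVP//B3LYP-D3(BJ)/def2-SVP in the gas phase.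

What separates the two ends of the path? For the geometry's own level, the two minima are set apart by a reaction energy in electronic energy between the minima at the two ends of the path at B3LYP-D3(BJ)/def2-SVP in the gas phase that comes to 6.6 kcal/mol. The first single point gives a reaction energy in electronic energy between the minima at the two ends of the path at B3LYP/def2-SVP//B3LYP-D3(BJ)/def2-SVP in the gas phase that comes to 5.7 kcal/mol. The second gives a reaction energy in electronic energy between the minima at the two ends of the path at M06-2X/def2-TZVP//B3LYP-D3(BJ)/def2-SVP in the gas phase that comes to 4.7 kcal/mol. The third gives a reaction energy in electronic energy between the minima at the two ends of the path at ωB97M-V/def2-TZVP//B3LYP-D3(BJ)/def2-SVP in the gas phase that comes to 3.3 kcal/mol.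

How large is each shift of the barrier? Begin with the first single point: set against B3LYP-D3(BJ)/def2-SVP, B3LYP/def2-SVP//B3LYP-D3(BJ)/def2-SVP moves the barrier, counted from the minimum at the reactant end of the path, by 0.1 kcal/mol, which counts as about the same, both in electronic energy in the gas phase. For the second, set against B3LYP-D3(BJ)/def2-SVP, M06-2X/def2-TZVP//B3LYP-D3(BJ)/def2-SVP moves the barrier, counted from the minimum at the reactant end of the path, by 1.0 kcal/mol, which counts as about the same, both in electronic energy in the gas phase. For the third, set against B3LYP-D3(BJ)/def2-SVP, ωB97M-V/def2-TZVP//B3LYP-D3(BJ)/def2-SVP moves the barrier, counted from the minimum at the reactant end of the path, by 0.0 kcal/mol, which counts as about the same, both in electronic energy in the gas phase.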